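Which groups sit on or next to the reacting atoms? The step as drawn is `CC(=O)[N-:8][N+:7](C)=[CH2:6].C[CH:9]=[CH2:3]>>CC(=O)[N:8]1[N:7](C)[CH2:6][C@@H:9](C)[CH2:3]1`. The step drawn here, read from left to right, is a 1,3-dipolar cycloaddition of an azomethine imine to an alkene.

What does the three-atom unit of `[CH2:6]=[N+:7](C)[N-:8]C(C)=O` carry? Its reacting atoms run N8, N7, C6. N8 bears the formal negative charge and an acetyl group, which places a carbonyl carbon directly beside this nitrogen. N7 bears the formal positive charge and a methyl group; it is joined to N8 by a single bond and to C6 by a double bond. C6 is a methylene end with two hydrogens.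

What does the other partner bring? The alkene `[CH2:3]=[CH:9]C` has two reacting atoms, C9 and C3, joined by a double bond. C9 bears a methyl group and one hydrogen. C3 is a methylene end with two hydrogens. The alkene carries no formal charges, and the two in `C=[N+](C)[N-]C(C)=O` cancel over the molecule as a whole.

Which atoms are joined? Two bonds form, each linking an end of the three-atom unit to an end of the alkene. The new bond C6-C9 joins the methylene end of the unit to the alkene carbon with the methyl group. The new bond N8-C3 joins the acetyl-bearing nitrogen to the methylene end of the alkene.

What happens to the double bonds? C6-N7 drops to a single bond, and C9-C3 drops to a single bond. The transition state of this step has the exo shape.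

What is new in the product `CC(=O)[N:8]1[CH2:3][C@H:9](C)[CH2:6][N:7]1C`? It has a five-membered ring of N8, N7, C6, C9 and C3, and both formal charges are gone. N8 and N7 are neutral ring nitrogens with their acetyl and methyl groups, and C9, with its methyl group and one hydrogen, is a stereocentre between the methylene carbons C6 and C3.

Barriers from the separated molecules, in electronic energy, in the gas phase, on geometries optimised at B3LYP-D3(BJ)/def2-SVP. Between B3LYP/def2-SVP and B3LYP-D3(BJ)/def2-SVP this step's barrier moves by -8.0 kcal/mol: from 15.8 kcal/mol to 7.8 kcal/mol. Of its class 95 steps are computed alike: for them that move has a median of -9.6 kcal/mol, and eight of ten lie between -10.3 kcal/mol and -8.2 kcal/mol: this step lies over the upper end of that span. The barrier at B3LYP/def2-SVP with the class's median added came within 1.4 kcal/mol of the barrier at B3LYP-D3(BJ)/def2-SVP in eight of ten or more of these steps: allow for as much on a next step of the class. On this step itself 15.8 kcal/mol with the median added gives 6.2 kcal/mol, 1.6 kcal/mol from the 7.8 kcal/mol at B3LYP-D3(BJ)/def2-SVP: outside that allowance; taken as it is, the barrier at B3LYP/def2-SVP misses that at B3LYP-D3(BJ)/def2-SVP by 8.0 kcal/mol; this step is one of the 95 steps counted.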